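`C=[C:1]([N:3]=[C:2](N)N)[NH:8]C`

Both reactions share one skeleton and one set of bond changes. An amino nitrogen, N8, sits on C1 of a terminal alkene unit, and C1 carries N3, which is doubly bonded to the diamino carbon C2. In the step under discussion N8 leaves one carbon for the other: N8-C2 forms and N8-C1 breaks. In the drawn product C1-N3 rises to a double bond and C2-N3 drops to a single bond. The four reacting atoms N8, C1, N3 and C2 close a ring of four atoms at the transition state. For the methyl member the step is written `C=[C:1]([N:3]=[C:2](N)N)[NH:8]C>>C=[C:1]=[N:3][C:2](N)(N)[NH:8]C`, and for the hydroxy member `C=[C:1]([N:3]=[C:2](N)N)[NH:8]O>>C=[C:1]=[N:3][C:2](N)(N)[NH:8]O`.

The single change is the group on N8, a methyl group in `C=[C:1]([N:3]=[C:2](N)N)[NH:8]C` and a hydroxy group in `C=[C:1]([N:3]=[C:2](N)N)[NH:8]O`. It stands directly on the migrating atom, the one atom that takes part in both the forming and the breaking bond. What does this exchange do to the height of the barrier? How far have the two bonds to N8 come at each transition state? Where does the step end in energy?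

On conventions, the level is ωB97M-V/def2-TZVP//B3LYP-D3(BJ)/def2-SVP in the gas phase and the energies are given in electronic energy, unless something else is named; a barrier is counted from the minimum at the reactant end of the path. According to the calculation, from the methyl member to the hydroxy member the barrier in electronic energy above the minimum at the reactant end of the path at ωB97M-V/def2-TZVP//B3LYP-D3(BJ)/def2-SVP in the gas phase goes down by 2.2 kcal/mol, from 56.2 kcal/mol to 54.0 kcal/mol.

The transition states are described through bond orders, and the bond orders are of Wiberg's kind, in the IAO basis, at B3LYP-D3(BJ)/def2-SVP. The varied group stands on N8. The bonds to ask about are N8-C2 and N8-C1. The calculation finds that at the transition state of the methyl member, N8-C2 is further along than N8-C1. For the hydroxy member the corresponding order of these two bonds is left open by the calculation. Set side by side, the two members are about the same in the mean share of their change in bond order that the two forming and breaking bonds have made, the share of its change in bond order that N8-C2 has made, the share of its change in bond order that N8-C1 has made and the synchronicity, all at the transition state. As to the place of the saddle point along the path, the calculation finds that the transition state is late in both members.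

The end of the step is the remaining item, the product being `C=C=NC(N)(N)NC` in one case and `C=C=NC(N)(N)NO` in the other. In the calculation, the reaction energy in electronic energy between the minima at the two ends of the path at ωB97M-V/def2-TZVP//B3LYP-D3(BJ)/def2-SVP in the gas phase for the methyl member, 24.7 kcal/mol, is higher than that for the hydroxy member, 20.2 kcal/mol.

The barriers are also available at the level of the geometries themselves. There the calculation gives a barrier of 59.7 kcal/mol in electronic energy above the minimum at the reactant end of the path at B3LYP-D3(BJ)/def2-SVP in the gas phase for the methyl member. Its counterpart is a barrier of 56.7 kcal/mol in electronic energy above the minimum at the reactant end of the path at B3LYP-D3(BJ)/def2-SVP in the gas phase for the hydroxy member.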